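`C[c:2]1[n:3][n:5][n:7](-c2ccc(C3CCC3)cc2)[n:6]1`

What sits on the reacting atoms? A methyl group stands on C2, and a benzene ring with a cyclobutyl group at its far end stands on N7, while N3, N5 and N6 carry no substituent. The reaction as drawn is `C[c:2]1[n:3][n:5][n:7](-c2ccc(C3CCC3)cc2)[n:6]1>>C[C:2]#[N+:6][N-:7]c1ccc(C2CCC2)cc1.[N:3]#[N:5]`.

The step drawn here, read from left to right, is a loss of dinitrogen from a 2,5-disubstituted tetrazole to a nitrile imine.

What has to happen to the ring? Two bonds must break, C2-N3 and N7-N5, and the pair N3 and N5 leaves as `N#N`. What stays behind is `CC#[N+][N-]c1ccc(C2CCC2)cc1`.

What should such a step cost? The forecaster reasoned that the delocalization energy of the ring had to be paid for. The forecaster argued that two sigma bonds were lost and only pi bonds gained. The forecaster thought that the aryl group would help by delocalizing the developing negative charge on N7. The forecaster judged that neither substituent would change the picture qualitatively. For the end of the step, the triple bond of dinitrogen should recover much of the cost of destroying the ring. The charge-separated dipole should still be a high-energy product, and the forecaster expected the step to be uphill in electronic energy.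

Before any figure can mean anything, the count itself has to be fixed: barriers are counted from the reactant at its lowest located minimum; unless something else is named they are given in electronic energy, in the gas phase, at ωB97M-V/def2-TZVP//B3LYP-D3(BJ)/def2-SVP. The calculation places the saddle point at a 47.4 kcal/mol barrier in electronic energy above the reactant at its lowest located minimum at ωB97M-V/def2-TZVP//B3LYP-D3(BJ)/def2-SVP in the gas phase. The blind forecast of 40.0 kcal/mol for the barrier in electronic energy above the reactant at its lowest located minimum at ωB97M-V/def2-TZVP//B3LYP-D3(BJ)/def2-SVP in the gas phase was 7.4 kcal/mol too low.

Is the bare electronic figure the whole answer? With zero-point energy included, the count stands at a 43.8 kcal/mol barrier in electronic energy with zero-point energy above the reactant at its lowest located minimum at ωB97M-V/def2-TZVP//B3LYP-D3(BJ)/def2-SVP in the gas phase.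

The enthalpy of activation is the difference in heat content between the saddle point and the reactant at constant pressure, with vibrational and thermal terms included. Its value here is a 44.4 kcal/mol barrier in enthalpy above the reactant at its lowest located minimum at ωB97M-V/def2-TZVP//B3LYP-D3(BJ)/def2-SVP in the gas phase.

And in free energy? The harmonic treatment yields a 43.9 kcal/mol barrier in free energy (harmonic, 1 atm) above the reactant at its lowest located minimum at ωB97M-V/def2-TZVP//B3LYP-D3(BJ)/def2-SVP in the gas phase. Treating the low modes after Grimme yields a 43.5 kcal/mol barrier in free energy (low modes after Grimme, 1 atm) above the reactant at its lowest located minimum at ωB97M-V/def2-TZVP//B3LYP-D3(BJ)/def2-SVP in the gas phase.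

Does the standard state matter? With the standard state changed, the harmonic treatment gives a 43.9 kcal/mol barrier in free energy (harmonic, 1 M) above the reactant at its lowest located minimum at ωB97M-V/def2-TZVP//B3LYP-D3(BJ)/def2-SVP in the gas phase. The treatment after Grimme then gives a 43.5 kcal/mol barrier in free energy (low modes after Grimme, 1 M) above the reactant at its lowest located minimum at ωB97M-V/def2-TZVP//B3LYP-D3(BJ)/def2-SVP in the gas phase.

From where else could the count start? The minimum at the reactant end of the path is a starting point of its own, and from it the calculation finds a 47.4 kcal/mol barrier in electronic energy above the minimum at the reactant end of the path at ωB97M-V/def2-TZVP//B3LYP-D3(BJ)/def2-SVP in the gas phase.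

Where does the step lead? The path ends at a 21.5 kcal/mol reaction energy in electronic energy between the minima at the two ends of the path at ωB97M-V/def2-TZVP//B3LYP-D3(BJ)/def2-SVP in the gas phase. A second count gives a 19.5 kcal/mol reaction energy in electronic energy between the minima at the two ends of the path at B3LYP-D3(BJ)/def2-SVP in the gas phase. A third count gives a 23.3 kcal/mol reaction energy in electronic energy between the separate, relaxed molecules of the two sides at ωB97M-V/def2-TZVP//B3LYP-D3(BJ)/def2-SVP in the gas phase. The blind forecast of 20.0 kcal/mol for the reaction energy in electronic energy between the separate, relaxed molecules of the two sides at ωB97M-V/def2-TZVP//B3LYP-D3(BJ)/def2-SVP in the gas phase was 3.3 kcal/mol too low.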